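Let us start from what stands on the board: `[CH2:6]=[N+:5]=[N-:7].C[C:2]#[C:3]c1ccccc1Cl>>C[C:2]1=[C:3](c2ccccc2Cl)[N:7]=[N:5][CH2:6]1`. On the left we have two molecules. C6 is the methylene end of the diazo molecule and carries two hydrogens. It is bonded to N5, which bears the formal plus charge, and N5 is bonded to the terminal nitrogen N7, which bears the formal minus charge. In the alkyne, C2 carries a methyl group. C3 carries an aryl ring, with a chlorine on the ring carbon next to the one bonded to C3. The two alkyne carbons therefore carry different groups.

The step drawn here, read from left to right, is a 1,3-dipolar cycloaddition of a diazo compound to an alkyne.

Reading across the arrow, two bonds form: C6-C2 and N7-C3. C6-N5 drops to a single bond, and C2-C3 is drawn triple on the left and double on the right. The methyl group stays on C2 and the aryl ring stays on C3. The product contains a five-membered ring made of C2, C3, N7, N5 and C6. At the saddle point, the reacting atoms form a ring of five atoms.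

We locate that saddle point and the minima on both sides at B3LYP-D3(BJ)/def2-SVP in the gas phase. Every other level we use is a single point on those geometries. Two questions are open on the board. What does each change of level do to the barrier, and how high is the barrier at each level? Energies are given in electronic energy at B3LYP-D3(BJ)/def2-SVP in the gas phase and a barrier is counted from the separated molecules, unless something else is named.

We take the shifts one line at a time, starting with the two levels that share a basis set and ending with the one that has a basis set of its own. In electronic energy in the gas phase, the change from B3LYP-D3(BJ)/def2-SVP to B3LYP/6-31G(d)//B3LYP-D3(BJ)/def2-SVP raises the barrier, counted from the separated molecules, by 5.0 kcal/mol (this shift includes the effect of dropping the dispersion correction). Next on the board, in electronic energy in the gas phase, the change from B3LYP-D3(BJ)/def2-SVP to M06-2X/6-31G(d)//B3LYP-D3(BJ)/def2-SVP raises the barrier, counted from the separated molecules, by 1.8 kcal/mol. And on the third line, in electronic energy in the gas phase, the change from B3LYP-D3(BJ)/def2-SVP to ωB97X-D/6-311+G(d,p)//B3LYP-D3(BJ)/def2-SVP raises the barrier, counted from the separated molecules, by 3.9 kcal/mol.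

Now the heights themselves, beginning with the level of the geometry and keeping the same order. The step carries a barrier that comes to 14.3 kcal/mol above the separated molecules, in electronic energy at B3LYP-D3(BJ)/def2-SVP in the gas phase. Next we write down a barrier that comes to 19.3 kcal/mol above the separated molecules, in electronic energy at B3LYP/6-31G(d)//B3LYP-D3(BJ)/def2-SVP in the gas phase. The line below it holds a barrier that comes to 16.1 kcal/mol above the separated molecules, in electronic energy at M06-2X/6-31G(d)//B3LYP-D3(BJ)/def2-SVP in the gas phase. The final line of this column holds a barrier that comes to 18.2 kcal/mol above the separated molecules, in electronic energy at ωB97X-D/6-311+G(d,p)//B3LYP-D3(BJ)/def2-SVP in the gas phase.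

Now we turn to the two ends of the path, with the levels in the same order. For the step as drawn we have a reaction energy that comes to -51.9 kcal/mol between the separate, relaxed molecules of the two sides, in electronic energy at B3LYP-D3(BJ)/def2-SVP in the gas phase. Beside it we note a reaction energy that comes to -48.1 kcal/mol between the separate, relaxed molecules of the two sides, in electronic energy at B3LYP/6-31G(d)//B3LYP-D3(BJ)/def2-SVP in the gas phase. The next entry is a reaction energy that comes to -57.6 kcal/mol between the separate, relaxed molecules of the two sides, in electronic energy at M06-2X/6-31G(d)//B3LYP-D3(BJ)/def2-SVP in the gas phase. The column closes with a reaction energy that comes to -55.4 kcal/mol between the separate, relaxed molecules of the two sides, in electronic energy at ωB97X-D/6-311+G(d,p)//B3LYP-D3(BJ)/def2-SVP in the gas phase.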